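`N#Cc1cccc([CH2:6][OH:4])c1.CC(C)[CH:5]=[O:8]>>N#Cc1cccc([CH:6]=[O:4])c1.CC(C)[CH2:5][OH:8]`

`Fc1ccccc1[CH2:6][OH:4].CC(C)[CH:5]=[O:8]>>Fc1ccccc1[CH:6]=[O:4].CC(C)[CH2:5][OH:8]`

Read from left to right, both reactions drawn here are of one class: each is an uncatalysed transfer of two hydrogens from an alcohol to a carbonyl group.

Same in both: the carbonyl partner is isobutyraldehyde, with C5 as its carbonyl carbon and O8 as its carbonyl oxygen. The other molecule is a benzylic alcohol: C6 carries the hydroxyl oxygen O4, the hydroxyl hydrogen is H4, and H6 is one of the two hydrogens on C6. In both reactions H6-C6 breaks and H6-C5 forms, which passes H6 from carbon to carbon. O4-H4 breaks and H4-O8 forms, which passes H4 from oxygen to oxygen. C6-O4 rises to a double bond and C5-O8 drops to a single bond.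

The one thing changed is the aryl group on C6, an atom that loses a bond to hydrogen. In the 3-cyanophenyl member the ring has a cyano group meta to the ring carbon bonded to C6. In the 2-fluorophenyl member the ring has a fluorine ortho to that carbon, on the neighbouring ring atom. The cyano group and the fluorine each stand on a ring atom outside the set of reacting atoms.

Products: the 3-cyanophenyl member gives the aromatic aldehyde with its ring on C6, the 2-fluorophenyl member gives the corresponding aldehyde with its own ring there, and both give isobutanol, with the former H6 on C5 and the former H4 on O8.

One set of geometries, from B3LYP-D3(BJ)/def2-SVP, serves both levels; a barrier means, for both members, the height above the separated molecules; the numbers compared are electronic energies in the gas phase; which barrier is the lower is said only for gaps over 1.0 kcal/mol.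

At B3LYP-D3(BJ)/def2-SVP the calculation gives 16.9 kcal/mol for the 3-cyanophenyl member and 15.7 kcal/mol for the 2-fluorophenyl member; the gap is 1.2 kcal/mol, and the lower barrier is the 2-fluorophenyl member's.

At ωB97M-V/def2-TZVP one finds a barrier of 25.8 kcal/mol for the 3-cyanophenyl member and of 25.1 kcal/mol for the 2-fluorophenyl member; at 0.7 kcal/mol apart the two are too close to call.

Going from B3LYP-D3(BJ)/def2-SVP to ωB97M-V/def2-TZVP, the barrier of the 3-cyanophenyl member moves by +8.9 kcal/mol, that of the 2-fluorophenyl member by +9.4 kcal/mol: the gap (the 2-fluorophenyl member's barrier less the 3-cyanophenyl member's) goes from -1.2 kcal/mol to -0.7 kcal/mol and so moves by 0.5 kcal/mol.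

For the 250 pairs counted in this class, which 226 reactions make up, barriers move by 9.1 kcal/mol in the median, gaps by 0.4 kcal/mol, each taken without its sign; in eight of ten pairs the gap moves by 0.8 kcal/mol at most; counted over the 136 pairs whose gap is called at B3LYP-D3(BJ)/def2-SVP: the same order at ωB97M-V/def2-TZVP in 101, the other order in none, too close to call in 35; this pair is among those counted.

Turning to a further pair of the class, the estimate of the gap at ωB97M-V/def2-TZVP is the gap at B3LYP-D3(BJ)/def2-SVP, to within 0.8 kcal/mol in eight cases of ten; a single barrier is another matter: its median move, 9.1 kcal/mol, is at least twice the gap's, 0.4 kcal/mol; the 0.8 kcal/mol comes from the spread of the gaps' moves and says nothing of the error of either level.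

With 0.5 kcal/mol, the move of this pair's gap lies within the allowance of 0.8 kcal/mol; and the order that is called at B3LYP-D3(BJ)/def2-SVP cannot be called at ωB97M-V/def2-TZVP.

How often such an estimate holds was counted on some computed cases of the class; for further cases it may hold less often.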